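`C[O:8][CH:7]1N[NH:1][C:6]1(C)C`

Which of C7-N1, C6-O8, C7-O8 and C6-N1 have to be made and which broken in the step `C[O:8][CH:7]1N[NH:1][C:6]1(C)C>>C[O:8][C:6](C)(C)[CH:7]1N[NH:1]1`, and how far is the barrier of this step corrected?

The bonds that change in this step: a carbon-nitrogen bond forms, a carbon-oxygen bond forms, a carbon-nitrogen bond breaks and a carbon-oxygen bond breaks; the members of its class, steps that start from one molecule, drawn from two public data sets and recomputed here, share this pattern. Membership goes by the changing bonds and by which of them share an atom, not by what else the molecule bears; the largest member has 9 non-hydrogen atoms.

The reactant is a saturated ring of four atoms: C7, an unlabelled nitrogen, N1 and C6. The two nitrogens are bonded to each other, and each carries one hydrogen. C7 bears one hydrogen and a methoxy group, attached through O8, which carries the methyl group on its other side. C6 bears two methyl groups and no hydrogen, and N1 is its ring neighbour. C7-O8 breaks, which takes the methoxy group off C7, and C6-O8 forms, which places that group on C6. C6-N1 breaks, which opens the ring of four atoms, and C7-N1 forms. At the saddle point the reacting atoms form a ring of four atoms: C7, N1, C6 and O8. The product has a new ring of three atoms, made up of C7, N1 and the unlabelled nitrogen. C7 now bears N1 in place of O8, and C6 now bears O8 in place of N1, which makes C6 a carbon with a methoxy group and two methyl groups, attached to the new ring at C7.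

B3LYP-D3(BJ)/def2-SVP, gas phase, for energies, geometries and harmonic frequencies alike; in this class one molecule passes through the saddle point, and both barriers count from the minimum at the reactant end of the path. At absolute zero the vibrations still hold energy, the zero-point energy; its change up to the saddle point corrects the electronic barrier. The electronic barrier of this step, 78.7 kcal/mol, becomes 74.4 kcal/mol with zero-point energy: the correction amounts to -4.3 kcal/mol. Over 104 counted steps of the class: a median correction of -4.0 kcal/mol, -4.6 kcal/mol to -2.8 kcal/mol for four in five; this step's correction lies inside that range. An estimate for a further step of the class: its electronic barrier with 4.0 kcal/mol taken off, give or take 1.2 kcal/mol; at least four counted steps in five bear that out. 78.7 kcal/mol less 4.0 kcal/mol leaves 74.7 kcal/mol; computed: 74.4 kcal/mol; the gap, 0.3 kcal/mol, lies inside the margin.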